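The structures as drawn, `[CH:7]#[N+:6][S-:8].N#CC/[N:5]=[CH:4]/c1ccccc1>>N#CC[N:5]1[CH:7]=[N:6][S:8][C@H:4]1c1ccccc1`, place a phenyl ring and a hydrogen on C4, a methylene carrying a cyano group on N5, and a single hydrogen on C7, while N6 stands between C7 and S8, with a formal positive charge on N6 and a formal negative charge on S8. Partner A is `[CH:7]#[N+:6][S-:8]`, which bears N6, C7 and S8, and partner B is `N#CC/[N:5]=[CH:4]/c1ccccc1`, which bears C4 and N5. The step drawn here, read from left to right, is a 1,3-dipolar cycloaddition of a nitrile sulfide to an imine.

Two bonds form, C7-N5 and S8-C4, each joining an atom of one partner to an atom of the other. The product holds a five-membered ring. N5-C4 drops to a single bond. C7-N6 is drawn triple in partner A and double in the product. The formal charges of N6 and S8 are gone in the product.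

Several things stay open from the drawing. Does the path pass through an intermediate? What does the saddle point look like, and where between the two ends does it lie? Which pair of frontier orbitals lies closer in energy, and does charge shift on the atoms of the new bond to N5? How high is the barrier, and where does the step end?

Start with the geometry of the saddle point. The optimised structure has lengths of 2.03 Å for C7-N5 and 2.89 Å for S8-C4 at the transition state, and the mode that crosses it has a single imaginary frequency of 317i cm-1. Those two distances stand against C7-N5 measuring 1.39 Å at the product end of the path and S8-C4 measuring 1.87 Å in the ring.

Bond orders are Wiberg bond orders in the IAO basis and charges are IAO charges, at B3LYP-D3(BJ)/def2-SVP. On that basis, the bond order of C7-N5 at the transition state, 0.34, is larger than that of S8-C4, 0.19. The multiple bonds of the two partners show a C7-N6 bond order of 2.24 at the transition state and an N5-C4 bond order of 1.62. Set against the end of the path, C7-N5 has covered 30% of the way to its product bond order, and S8-C4 has covered 18% of the way to its product bond order. The two forming bonds have made 24% of their change in bond order on average, and the transition state is early. As for intermediates, the path has a single stage, and the calculation assigns it a synchronicity of 0.76 at the transition state.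

Turning to the frontier orbitals, the gap from the HOMO of partner A to the LUMO of partner B at B3LYP-D3(BJ)/def2-SVP, 4.4 eV, is smaller than the gap from the HOMO of partner B to the LUMO of partner A at B3LYP-D3(BJ)/def2-SVP, 6.5 eV. Charges offer a further view of the two partners. The path runs from N5 with a charge of -0.29 e at the reactant end of the path to N5 with a charge of -0.25 e at the transition state. For the atom that bonds to it, the path runs from C7 with a charge of -0.04 e at the reactant end of the path to C7 with a charge of 0.00 e at the transition state.

Now the height of the step. What follows is electronic energy at ωB97X-D/def2-TZVP on geometries from B3LYP-D3(BJ)/def2-SVP in the gas phase wherever nothing else is named, with each barrier counted from the complex of the two partners. On the geometries optimised at B3LYP-D3(BJ)/def2-SVP, the saddle point's and those of the minima on both sides, the barrier in electronic energy above the complex of the two partners in the gas phase comes to 7.6 kcal/mol at B3LYP-D3(BJ)/def2-SVP, 10.7 kcal/mol at M06-2X/6-31G(d), 7.5 kcal/mol at PBE0-D3(BJ)/def2-TZVP, 11.1 kcal/mol at ωB97M-V/def2-TZVP and 12.1 kcal/mol at ωB97X-D/def2-TZVP. What of a surrounding medium? Going from the gas phase to the SMD (solvation model based on density) continuum model of acetonitrile at B3LYP-D3(BJ)/def2-SVP, in electronic energy, raises the barrier, counted from the separated molecules, by 3.3 kcal/mol. In the other solvent treated with that model, going from the gas phase to the SMD (solvation model based on density) continuum model of toluene at B3LYP-D3(BJ)/def2-SVP, in electronic energy, raises the barrier, counted from the separated molecules, by 2.0 kcal/mol. Where the path ends, the calculation gives a reaction energy of -36.1 kcal/mol in electronic energy between the minima at the two ends of the path at ωB97X-D/def2-TZVP//B3LYP-D3(BJ)/def2-SVP in the gas phase.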